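`C[C:1]1=[C:8](c2ccncc2)[CH2:7][C:2](=[O:6])[CH2:4]1>>C[C:1]([C:8](c1ccncc1)=[CH2:7])=[CH2:4].[C-:2]#[O+:6]`

`C[C:1]1=[C:8](Br)[CH2:7][C:2](=[O:6])[CH2:4]1>>C[C:1]([C:8](Br)=[CH2:7])=[CH2:4].[C-:2]#[O+:6]`

The two reactions shown share their class: either one, taken from left to right as drawn, is a cheletropic loss of carbon monoxide from a cyclic ketone to a diene.

In the 4-pyridyl member and the bromo member alike, the left-hand side is a single molecule, a five-membered cyclic ketone with a methyl group on a ring double bond. The ring runs C1, C8, C7, C2, C4, with O6 on C2, the methyl group on C1 and the double bond between C1 and C8. The right-hand side of each holds two molecules: carbon monoxide, made up of C2 and O6, and an open-chain diene with the carbon chain C4, C1, C8, C7. Two bonds break, C7-C2 and C4-C2. C7-C8 rises to a double bond, C1-C4 rises to a double bond, C8-C1 drops to a single bond, and C2-O6 rises to a triple bond. The one group that is changed is a 4-pyridyl group in the 4-pyridyl member, joined through the ring carbon opposite its nitrogen, and a bromine atom in the bromo member. It stands on C8 on both sides of each reaction. C8 is an atom whose bonds to C7 and C1 change, and it is next to C7, an end of the broken C7-C2 bond.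

Structures are not part of the comparison: reactants and products are those optimised at B3LYP-D3(BJ)/def2-SVP for both levels; which member has the lower, that is the more negative, reaction energy is said only for differences above 1.0 kcal/mol; only the level changes; the reaction energies stay electronic and in the gas phase; for both members the reaction energy is taken between the separate, relaxed molecules of the two sides, right-hand side less left-hand side. The 4-pyridyl member has a reaction energy of 25.4 kcal/mol at M06-2X/def2-TZVP, the bromo member one of 27.0 kcal/mol: a difference of 1.6 kcal/mol, and the 4-pyridyl member lies lower. The reaction energies at ωB97M-V/def2-TZVP are 26.6 kcal/mol (the 4-pyridyl member) and 28.0 kcal/mol (the bromo member); the two differ by 1.4 kcal/mol, with the 4-pyridyl member the lower. On paper, the bromo member's reaction forwards and the 4-pyridyl member's backwards add up to an exchange, whose energy is the bromo member's reaction energy less the 4-pyridyl member's. Putting ωB97M-V/def2-TZVP in place of M06-2X/def2-TZVP shifts the 4-pyridyl member's reaction energy by +1.2 kcal/mol and the bromo member's by +1.0 kcal/mol: the difference goes from +1.6 kcal/mol to +1.4 kcal/mol, a change of 0.2 kcal/mol. For this class the count runs over 320 pairs, which draw on 264 reactions: 0.3 kcal/mol is the median size of a difference's change, 1.8 kcal/mol that of a reaction energy's shift; in eight pairs out of ten the change is 0.5 kcal/mol or less; of 173 pairs with a lower member at M06-2X/def2-TZVP, that member is still the lower at ωB97M-V/def2-TZVP in 154, the other one in none, and the call is too close in 19; that count includes this pair. Looking ahead to the next pair of this class, estimate the difference at ωB97M-V/def2-TZVP by the one at M06-2X/def2-TZVP; eight times out of ten the two lie within 0.5 kcal/mol; the lower member stays the lower in 154 of 173 pairs that can be ranked; for a single reaction energy the median shift is 1.8 kcal/mol, two times the difference's 0.3 kcal/mol or more; what is measured is the change of level, not the error of either level. For this pair the rule is off by 0.2 kcal/mol, a miss within the 0.5 kcal/mol that covers eight pairs in ten; and the 4-pyridyl member keeps the lower reaction energy from M06-2X/def2-TZVP to ωB97M-V/def2-TZVP.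

How often such an estimate holds was counted on some computed cases of the class; for further cases it may hold less often.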